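`F/[CH:6]=[CH:4]/[CH:3]=[CH2:9].CC(C)[CH:5]=[O:2]>>CC(C)[C@@H:5]1[CH2:9][CH:3]=[CH:4][C@H:6](F)[O:2]1`

`[CH2:9]=[CH:3][CH:4]=[CH2:6].CC(C)[CH:5]=[O:2]>>CC(C)[C@H:5]1[CH2:9][CH:3]=[CH:4][CH2:6][O:2]1`

The two reactions shown share their class: either one, taken from left to right as drawn, is a hetero-Diels-Alder reaction of a diene with a heterodienophile.

Both the fluoro member and the hydrogen member have the same heterodienophile on the left-hand side, in which C5 bears an isopropyl group and is double-bonded to O2. Beside it in each member stands a diene, a chain of the four carbons C9, C3, C4 and C6, with double bonds between C9 and C3 and between C4 and C6. The right-hand side of each member is one molecule, a six-membered ring of O2, C5, C9, C3, C4 and C6. This ring holds two bonds absent from the left-hand side, C9-C5 and C6-O2. C5-O2 drops to a single bond, C9-C3 drops to a single bond, C4-C6 drops to a single bond, and C3-C4 rises to a double bond. No pair of bonded atoms is parted entirely. The one group changed is on C6: a fluorine atom in the fluoro member, and in the hydrogen member a hydrogen atom in its place. On the left-hand side this group stands on the diene's terminal carbon. On the right-hand side it stands on the ring carbon bonded to O2. On both sides, then, it sits directly on an atom whose bonds change.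

For both members the reaction energy is taken between the separate, relaxed molecules of the two sides, right-hand side less left-hand side; the reaction energies compared are electronic ones, from the single level B3LYP-D3(BJ)/def2-SVP; reaction energies are ranked with their signs, the more negative being the lower, and not ranked at 1.0 kcal/mol or less apart; in the solvent model no structure is relaxed again: reactants and products stand as optimised in the gas phase.

The fluoro member's reaction energy in the gas phase amounts to -32.9 kcal/mol, the hydrogen member's to -25.9 kcal/mol; the two differ by 7.0 kcal/mol, with the fluoro member the lower.

In a conductor-like polarizable continuum model of toluene the fluoro member shows a reaction energy of -31.6 kcal/mol, the hydrogen member one of -24.3 kcal/mol, so that the fluoro member lies 7.3 kcal/mol lower.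

On paper, the hydrogen member's reaction forwards and the fluoro member's backwards add up to an exchange, whose energy is the hydrogen member's reaction energy less the fluoro member's.

Putting the conductor-like model of toluene in place of the gas phase shifts the fluoro member's reaction energy by +1.3 kcal/mol and the hydrogen member's by +1.6 kcal/mol; with its sign, the difference is +7.0 kcal/mol before and +7.3 kcal/mol after the change, 0.3 kcal/mol apart.

The count for this class covers 479 pairs built from 470 reactions: this change of medium shifts a reaction energy by 1.1 kcal/mol and the difference within a pair by 0.3 kcal/mol, median sizes; in eight pairs out of ten the difference changes by at most 0.7 kcal/mol; for the 337 pairs that can be ranked in the gas phase, the ranking in the conductor-like model of toluene is the same in 324, reversed in none and too close to call in 13; this pair was itself counted.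

If a further pair from the class is to be judged, the difference in the gas phase is kept as the estimate in the conductor-like model of toluene, with 0.7 kcal/mol either way covering eight cases out of ten; of the 337 ranked pairs the ranking survives in 324; the 0.3 kcal/mol of a difference compares with 1.1 kcal/mol for a reaction energy on its own: at least double; the accuracy of the continuum model is not what these counts test.

In this pair the difference changes by 0.3 kcal/mol, within the rule's 0.7 kcal/mol; the fluoro member stays the lower member, in the gas phase and in the conductor-like model of toluene.

How often such an estimate holds was counted on some computed cases of the class; for further cases it may hold less often.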